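`Cl[C:7]1=[CH:1][CH2:9][C:6](=[O:5])[CH2:3]1>>[O+:5]#[C-:6].Cl[C:7]([CH:1]=[CH2:9])=[CH2:3]`

`Brc1ccc([C:7]2=[CH:1][CH2:9][C:6](=[O:5])[CH2:3]2)cc1>>[O+:5]#[C-:6].Brc1ccc([C:7]([CH:1]=[CH2:9])=[CH2:3])cc1`

One class holds both reactions shown: taken from left to right as drawn, either one is a cheletropic loss of carbon monoxide from a cyclic ketone to a diene.

The chloro member and the 4-bromophenyl member share one skeleton: each left-hand side is a five-membered cyclic ketone with one carbon-carbon double bond in the ring, and each right-hand side consists of carbon monoxide and an open-chain diene. In the ketone, the carbonyl carbon C6 carries O5 and is bonded to the methylene carbons C9 and C3, while the ring double bond joins C1, attached to C9, to C7, attached to C3. In both reactions two bonds break, C9-C6 and C3-C6, and the ring is gone from the right-hand side, where C6 and O5 alone make up carbon monoxide. C9-C1 and C7-C3 each rise to a double bond, and C1-C7 drops to a single bond. C6-O5 is drawn double on the left-hand side and triple on the right-hand side. The one changed group stands on C7: a chlorine atom in the chloro member, a 4-bromophenyl ring in the 4-bromophenyl member. On each side of both reactions, that group sits directly on an atom whose bonds change, between C1 and C3. The two bonds that break lie further off, with C3-C6 starting at the neighbouring atom C3.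

At neither level is a structure relaxed again: reactants and products stand as optimised at B3LYP-D3(BJ)/def2-SVP; the four reaction energies are electronic energies, computed for the gas phase; one definition serves both members: right-hand side less left-hand side, taken between the separate, relaxed molecules of the two sides; which member has the lower, that is the more negative, reaction energy is said only for differences above 1.0 kcal/mol.

The chloro member's reaction energy at B3LYP-D3(BJ)/def2-SVP amounts to 28.3 kcal/mol, the 4-bromophenyl member's to 32.0 kcal/mol, so that the chloro member lies 3.7 kcal/mol lower.

The chloro member has a reaction energy of 24.0 kcal/mol at ωB97M-V/def2-TZVP, the 4-bromophenyl member one of 26.2 kcal/mol: the chloro member is lower in reaction energy by 2.2 kcal/mol.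

On paper, the 4-bromophenyl member's reaction forwards and the chloro member's backwards add up to an exchange, whose energy is the 4-bromophenyl member's reaction energy less the chloro member's.

Putting ωB97M-V/def2-TZVP in place of B3LYP-D3(BJ)/def2-SVP shifts the chloro member's reaction energy by -4.3 kcal/mol and the 4-bromophenyl member's by -5.8 kcal/mol; the difference between the two changes by 1.5 kcal/mol, from +3.7 kcal/mol to +2.2 kcal/mol.

Within the class (320 counted pairs from 264 reactions), the median shift of a reaction energy is 4.5 kcal/mol in size, the median change of a difference 0.5 kcal/mol; eight in ten differences change by 1.1 kcal/mol or less; for the 192 pairs that can be ranked at B3LYP-D3(BJ)/def2-SVP, the ranking at ωB97M-V/def2-TZVP is the same in 148, reversed in none and too close to call in 44; this pair is part of that count.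

If the pair is a new one of this class, take the difference at ωB97M-V/def2-TZVP to be its value at B3LYP-D3(BJ)/def2-SVP: within 1.1 kcal/mol of that value eight times out of ten; in 148 of the 192 ranked pairs the lower member stays the same; single reaction energies are shifted at least twice as much, 4.5 kcal/mol against 0.5 kcal/mol in the median; whether either level is right in itself, these counts do not say.

In this pair the difference changes by 1.5 kcal/mol, outside the rule's 1.1 kcal/mol; the chloro member stays the lower member, at B3LYP-D3(BJ)/def2-SVP and at ωB97M-V/def2-TZVP.

How often such an estimate holds was counted on some computed cases of the class; for further cases it may hold less often.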